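`COC/[N:9]=[C:1](\C)[N-:8][N+:7]#[C:4]C`

Which bonds among C4, N7, N8, C1 and N9 have to be made, and which broken, in `COC/[N:9]=[C:1](\C)[N-:8][N+:7]#[C:4]C>>COC[n:9]1[c:4](C)[n:7][n:8][c:1]1C`?

The step drawn here, read from left to right, is a ring closure of an N-imidoyl nitrile imine to a 4H-1,2,4-triazole.

What is the molecule on the left? It is an open chain, neutral overall, that carries two formal charges: a minus charge on N8 and a plus charge on N7. C4-N7 is drawn as a triple bond, N8-C1 as a single bond and C1-N9 as a double bond. N9 and C4 stand at the two ends of this reacting stretch, and the drawing has no bond between them.

What is the molecule on the right? It is a neutral five-membered ring of three nitrogens and two carbons, and it carries no formal charge. N9 is the ring nitrogen bonded to both C1 and C4.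

Which bonds are new, and which are gone? One sigma bond is new: C4-N9 forms and closes the ring. No bond is lost outright. With the ring drawn in alternating single and double bonds, C4-N7 drops from a triple to a double bond, N8-C1 rises to a double bond, and C1-N9 drops to a single bond. The plus charge on N7 and the minus charge on N8 are gone.

What sits at the reacting atoms? C4 carries a methyl group. N9 carries a methoxymethyl group, bonded through its methylene end.

The two reaction energies told here are taken between the reactant and the product, each at its lowest located minimum, as the product side's energy less the reactant side's; throughout this class one molecule becomes another; everything here is at B3LYP-D3(BJ)/def2-SVP in the gas phase, the geometries and harmonic frequencies too.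

This step has an electronic reaction energy of -57.0 kcal/mol; with zero-point energy it stands at -54.1 kcal/mol: a correction of +2.9 kcal/mol.

The correction is a change in zero-point energy, the energy that every vibration keeps even at absolute zero: no molecule is gained or lost here, so the correction reflects stiffer or softer vibrations, not more or fewer of them.

Class aside, over 14,077 computed steps in which one molecule becomes another, none larger than 26 non-hydrogen atoms, the median of the corrections is 0.0 kcal/mol and four in five fall between -0.9 kcal/mol and +1.8 kcal/mol; where no class is known, nothing is added to the electronic reaction energy; keep a margin of 1.8 kcal/mol.

In this one class 33 steps are counted: median correction +2.3 kcal/mol, four fifths of them between +2.1 kcal/mol and +2.9 kcal/mol; the step told here stands at the upper end of that range.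

The reaction energy with zero-point energy of a further step of this class is estimated by its electronic reaction energy plus 2.3 kcal/mol, the margin being 0.6 kcal/mol (how far that range reaches from its median); the margins told here describe the correction's spread, not the reaction energy's accuracy.

This step by the coarser rule: -57.0 kcal/mol unchanged, against -54.1 kcal/mol from the calculation, a gap of 2.9 kcal/mol, outside that rule's margin of 1.8 kcal/mol.

The class's rule on this step: -57.0 kcal/mol plus 2.3 kcal/mol gives -54.7 kcal/mol, 0.6 kcal/mol from the computed -54.1 kcal/mol, inside the class's margin of 0.6 kcal/mol; here the class's rule comes nearer.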